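In the reaction `C[CH:2](O)[C:5](C)(C)[N:4]=[O:7]>>C[C@@H:2](O)[N+:4]([O-:7])=[C:5](C)C`, C2 bears a hydroxyl group, a methyl group and one hydrogen, and its neighbour C5 bears two methyl groups and the nitroso group made up of N4 and O7. The steps of one class all share one pattern of changing bonds between the same elements; in this step a carbon-nitrogen bond forms, a carbon-carbon bond breaks, a carbon-nitrogen single bond becomes a double bond and a nitrogen-oxygen double bond becomes a single bond; the members are steps that start from one molecule, taken from a public data set and computed anew. Membership goes by the changing bonds and by which of them share an atom, not by what else the molecule bears; the largest member has 8 non-hydrogen atoms. The reactant `C[CH:2](O)[C:5](C)(C)[N:4]=[O:7]` is an open-chain nitroso compound with no formal charge on any atom. Its labelled atoms lie in one chain: C2 is bonded to C5, C5 to N4, and N4 is doubly bonded to O7, and no configuration is drawn at C2. In this step C2-N4 forms and C5-C2 breaks, so C2, with its hydroxyl group, methyl group and hydrogen, is bonded to C5 in the reactant and to N4 in the product. C5-N4 rises to a double bond, and N4-O7 drops to a single bond. At the saddle point C2, C5 and N4 form a ring of three atoms, with O7 outside it. The product `C[C:5](C)=[N+:4]([O-:7])[C@@H:2](C)O` is a nitrone: N4 now bears C2, a double bond to C5 and a single bond to O7, with a formal positive charge on N4 and a formal negative charge on O7. C5 now has three neighbours, its two methyl groups and N4, and a defined configuration is drawn at C2. The two barriers told here count from the minimum at the reactant end of the path; in this class one molecule passes through the saddle point; all at B3LYP-D3(BJ)/def2-SVP in the gas phase, the geometries and harmonic frequencies too. No vibration is ever at rest; what all of them keep at absolute zero is the zero-point energy, and its change enters the barrier. This step's barrier: 37.2 kcal/mol in electronic energy, 34.9 kcal/mol with zero-point energy; the correction is -2.3 kcal/mol. -1.7 kcal/mol is the median correction over 31 of the class's steps, and -2.4 kcal/mol to -1.0 kcal/mol holds four in five of them; the step told here lies inside that range. A margin of 0.7 kcal/mol around the electronic barrier less 1.7 kcal/mol took in at least four in five of these steps: keep it for a further step. On this step the rule predicts 35.5 kcal/mol, the calculation finds 34.9 kcal/mol, 0.6 kcal/mol away, inside the margin. This step's electronic barrier is better taken from ωB97M-V/def2-TZVP, which on the same geometries gives 45.9 kcal/mol.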